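Start with what sits at the reacting atoms, read straight off the drawing: `[CH:7]#[N+:2][NH-:9].Fc1cc(F)cc([C:8]#[N:3])c1>>Fc1cc(F)cc(-[c:8]2[nH:9][n:2][cH:7][n:3]2)c1`. As drawn, from left to right, this step is a 1,3-dipolar cycloaddition of a nitrile imine to a cyano group. The nitrile imine `[CH:7]#[N+:2][NH-:9]` has one hydrogen on its terminal carbon C7, a central nitrogen N2 with the formal plus charge, and one hydrogen on its terminal nitrogen N9, which carries the formal minus charge. Those two hydrogens are its only substituents. C7 is joined to N2 by a triple bond, and N2 to N9 by a single bond. The other molecule, `Fc1cc(F)cc([C:8]#[N:3])c1`, is a benzene ring with fluorine on both carbons meta to the cyano group. The cyano carbon C8 is bonded to that ring, and the cyano nitrogen N3 has no other substituent. Two bonds form: C7-N3 and N9-C8. C7-N2 and N3-C8, triple bonds in the reactants, are ring bonds in the product `Fc1cc(F)cc(-[c:8]2[nH:9][n:2][cH:7][n:3]2)c1`, whose five-membered ring is made up of C8, N9, N2, C7 and N3, with the difluorophenyl group on C8. The product carries no formal charges.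

Nothing was optimised in a solvent model: the gas-phase geometries are kept, and the energy in such a model is computed on them as they are; every barrier here is an electronic energy at B3LYP-D3(BJ)/def2-SVP; barriers are heights above the separated molecules. In the gas phase this step's barrier is 5.6 kcal/mol; in a conductor-like polarizable continuum model of toluene it is 8.0 kcal/mol; that makes a shift of +2.4 kcal/mol. In the class as counted, 48 steps, the same change of medium shifts the barrier by +2.1 kcal/mol in the median, and by +1.2 kcal/mol to +2.6 kcal/mol in eight of ten; this step is one of the counted; it lies within that span. Turning to a further step of this class, to get the barrier in the conductor-like model of toluene, add 2.1 kcal/mol to the one in the gas phase; the margin that goes with the estimate is 0.9 kcal/mol, the span's greatest distance from the median; the margin tells how well the one medium's barrier can stand in for the other's, nothing on the continuum model's accuracy. With this step's own numbers the rule reads 5.6 kcal/mol plus 2.1 kcal/mol, or 7.7 kcal/mol, and the calculation in the conductor-like model of toluene has 8.0 kcal/mol, a distance of 0.3 kcal/mol, inside the margin; the barrier in the gas phase, left as it is, lies 2.4 kcal/mol from the value computed in the conductor-like model of toluene.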